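Which bonds change in the step `O=[N+]([O-])c1ccc([C@@H:9]([CH:2]=[CH2:5])[O:6][C:4](C(Cl)(Cl)Cl)=[NH:3])cc1>>O=[N+]([O-])c1ccc(/[CH:9]=[CH:2]/[CH2:5][NH:3][C:4](C(Cl)(Cl)Cl)=[O:6])cc1`, and how high is its barrier?

In the reactant, the reacting carbon C9 is a stereocentre. It carries a hydrogen, a benzene ring with a nitro group para to C9, the oxygen O6 and a vinyl group, whose inner carbon is C2 and whose terminal methylene carbon is C5. O6 links C9 to C4. C4 carries a trichloromethyl group and a double bond to N3, which bears one hydrogen.

As drawn, from left to right, this step is a [3,3]-sigmatropic rearrangement of an allylic imidate to an amide (the Overman type).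

The six atoms N3, C4, O6, C9, C2 and C5 make up an open chain in the reactant, with N3 at one end and C5 at the other. The trichloromethyl group stays on C4 and the ring stays on C9. Every hydrogen stays on the atom that bears it in the reactant. One new bond joins the ends of the chain: N3-C5 forms. In the middle of the chain, O6-C9 breaks. On the side of the nitrogen, C4-O6 rises to a double bond and N3-C4 drops to a single bond. On the side of the alkene, C9-C2 rises to a double bond and C2-C5 drops to a single bond. At the saddle point the reacting atoms form a ring of six atoms, a chair.

The product is an amide: C4 now bears a carbonyl oxygen, O6, and N3 bears C5 and one hydrogen. C9 is no longer a stereocentre. It is now an alkene carbon bearing the ring and a hydrogen, and the new double bond is drawn trans.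

On geometries from B3LYP-D3(BJ)/def2-SVP throughout: electronic energies in the gas phase, with barriers from the reactant at its lowest located minimum.

This step's barrier is 29.6 kcal/mol at B3LYP/def2-SVP and 26.6 kcal/mol at B3LYP-D3(BJ)/def2-SVP: it moves by -3.0 kcal/mol.

Among the 122 steps of its class computed alike the median move is -3.3 kcal/mol; between -5.6 kcal/mol and -2.0 kcal/mol lie eight of ten: this step lies inside that span.

For a next step of this class computed alike: add the class's median to the barrier at B3LYP/def2-SVP and allow for 2.3 kcal/mol: in eight of ten or more of these steps the sum lay that near the barrier at B3LYP-D3(BJ)/def2-SVP.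

For this step too the sum came within the allowance: 26.3 kcal/mol, 0.3 kcal/mol from its barrier at B3LYP-D3(BJ)/def2-SVP; without the median added the miss is 3.0 kcal/mol; this step is itself among the 122 steps counted. B3LYP-D3(BJ)/def2-SVP puts this step's barrier too low: on the same geometries ωB97M-V/def2-TZVP gives 33.6 kcal/mol.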